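What do the drawings alone give? The amino member is `C[C:1](C)=[C:4](N)/[N:6]=[CH:2]\N` and the hydroxy member is `C[C:1](C)=[C:4](O)/[N:6]=[CH:2]\N`. In each, C1 bears two methyl groups and is doubly bonded to C4. C4 is bonded to N6, and N6 is doubly bonded to C2, which bears an amino group and a hydrogen. The products are `C[C:1]1(C)[C:4](N)=[N:6][CH:2]1N` and `C[C:1]1(C)[C:4](O)=[N:6][CH:2]1N`. Set reactant beside product: C1-C2 forms, C4-C1 drops to a single bond, C4-N6 rises to a double bond, and C2-N6 drops to a single bond. The reacting atoms form a ring of four atoms at the transition state.

Where does the one change sit? It is the group on C4, amino in one reactant and hydroxy in the other. C4 takes no part in the new bond; it is bonded to C1, which does, and it belongs to two of the bonds that change their order.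

What would one make of that without a calculation? The forecaster reasoned that the group on C4 would act only indirectly, by pushing electron density through the double bond onto C1. It thought that the amino group would be the stronger donor, so that C1 would reach for C2 more readily in the amino member. The forecaster argued that a nitrogen lone pair should also support the emerging C4-N6 double bond better than an oxygen lone pair would. It expected the amino reactant to be somewhat more stabilised by conjugation as well, which should take back part of the advantage. The forecaster concluded that the amino member would have the lower barrier, with a gap that should stay small.

Before any energy can be weighed, its convention has to be known: energies are given in electronic energy at B3LYP-D3/TZVP in the gas phase, unless something else is named, and a barrier is counted from the reactant as the data set optimised it on its own. The energies are the RGD1 data set's own, at B3LYP-D3/TZVP; the set assigned each saddle point to its reaction with a trained classifier and reports no path followed from any of them at a DFT level; bond orders and charges are ours, at B3LYP-D3(BJ)/def2-SVP on the data set's geometries.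

Which of the two barriers stands where? The blind forecast that the amino member would have the lower barrier holds: the barrier in electronic energy at B3LYP-D3/TZVP in the gas phase (above the reactant as the data set optimised it on its own) for the hydroxy member, 46.7 kcal/mol, is higher than that for the amino member, 44.6 kcal/mol. On the size of the difference, the barrier in electronic energy at B3LYP-D3/TZVP in the gas phase (above the reactant as the data set optimised it on its own) of the hydroxy member lies 2.1 kcal/mol above that of the amino member. Against that figure, the blind forecast of 2.0 kcal/mol for the gap by which the amino member would lie below the other, both barriers taken in electronic energy at B3LYP-D3/TZVP in the gas phase (above the reactant as the data set optimised it on its own), came out 0.1 kcal/mol too small, which counts as a hit.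

How does each step finish in energy? For the two products, the reaction energy in electronic energy at B3LYP-D3/TZVP in the gas phase (between the molecules of the two sides, each as the data set optimised it on its own) for the amino member, 10.1 kcal/mol, is lower than that for the hydroxy member, 11.5 kcal/mol.

What does the saddle point itself show? To speak of bond orders and charges their meaning must be fixed: the charges are IAO charges and the bond orders are of Wiberg's kind, in the IAO basis, at B3LYP-D3(BJ)/def2-SVP on the data set's geometries. As to its position between the two sides, the transition state is early in both members. The new bond and its two carbon atoms are what a change on C4 makes one ask about, and the computed result is that the two members are about the same in the share of its change in bond order that C1-C2 has made, the charge on C1 and the charge on C2, all at the transition state.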